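What could the forecaster see, and what could it not? It saw the drawn structures of both sides and the bonds that change, and it saw no number from the calculation: no energy and no length. The step as drawn is `c1cccc2c1ccc(O)c2-[c:1]1[cH:6][c:8](NS(c2ccc(cc2OC)OC)(=O)=O)ccc1N.[CH3:7]>>c1(OC)cc(ccc1S(=O)(=O)N[C:8]1C=CC(=[C:1](c2c(ccc3ccccc23)O)[C@@H:6]1[CH3:7])N)OC`.

The change drawn is an addition of a small carbon radical to a carbon of a six-membered aromatic ring.

C6 bears a hydrogen in the reactant and lies between C8, which bears the sulfonamide nitrogen, and C1, which bears the naphthol ring. In the product C6 carries the methyl carbon C7, so C6-C7 forms. C8-C6 and C1-C6 each drop to a single bond.

What has to be known before a barrier can be named? The forecaster reasoned that the new carbon-carbon bond should outweigh what the ring would give up. It expected the unpaired electron to spread over C8, C1 and the ring carbon para to C6. It thought that the nitrogen lone pair at C8 and the twisted naphthyl ring at C1 should both help a little. The forecaster judged that this help should bring the electronic barrier slightly under that of plain benzene, and it judged that the flanking groups should push it back up by a small amount. The forecaster assumed that bringing two separate species together should add a further cost in free energy from lost translational and rotational entropy.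

And how long should the forming bond be at the saddle point? The forecaster pictured an early, reactant-like transition state, and it reasoned that C6-C7 should be long there.

Each of these questions needs a number. Energies are gas-phase free energy (Grimme's treatment of low modes, 1 atm and 298 K), measured from the separate molecules. The geometries and energies come from OrbMol v2, which is a neural network potential.

How high is the climb? The computation returns a barrier of 17.5 kcal/mol. The blind forecast of 17.0 kcal/mol for the barrier lies 0.5 kcal/mol under the calculated value. What does the step yield as a whole? Its two sides stand at a -6.5 kcal/mol reaction energy, between the separate, relaxed molecules of the two sides. The barrier comes from a single initial conformer.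

What happens in the ring at C6? The three pictures of the bond to C8 show C8-C6 measuring 1.39 Å in the path's first minimum, C8-C6 measuring 1.41 Å in the transition structure and C8-C6 measuring 1.50 Å at the product end of the path. On the C1 side the same three pictures have C1-C6 measuring 1.39 Å at the path's start, C1-C6 measuring 1.42 Å in the transition state and C1-C6 measuring 1.51 Å at the path's end.

What of the new bond itself? The product has C6-C7 measuring 1.55 Å in the path's last minimum. The saddle point shows a C6-C7 distance of 2.19 Å in the transition structure. The guess of 2.30 Å for C6-C7 is 0.11 Å longer than the calculated value. The potential was trained to match ωB97M-V in def2-TZVPD. A shift fitted to DFT on related steps raised the energy of the separated reactants by four tenths of a kcal/mol.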